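What actually happens when these two molecules react, and how hard is it for them to get there?

Good question, and we can take it patiently, starting from the drawing: `C=C/[CH:9]=[N+:6](/C)[O-:3].COC[C:8](C)=[CH2:1]>>C=C[C@H:9]1[N:6](C)[O:3][C@@:8](C)(COC)[CH2:1]1`

Look at the left-hand molecule. C9 carries a vinyl group and a hydrogen, and it is double-bonded to N6. N6 carries a methyl group and a formal positive charge. O3 sits on N6 and carries the formal negative charge. Now the right-hand molecule. C8 carries a methyl group and a methoxymethyl group, and it is double-bonded to C1. C1 is a methylene end, with two hydrogens and nothing else on it.

The molecule on the right of the arrow has a ring of five atoms. Go round that ring by its labels: C9 keeps its vinyl group and is joined to N6 and C1; N6 keeps its methyl group and is joined to O3; C8 keeps its methyl and methoxymethyl groups and is joined to O3 and C1. Two new bonds form: C9-C1 and O3-C8. C9-N6 drops to a single bond, and C1-C8 drops to a single bond.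

The step drawn here, read from left to right, is a 1,3-dipolar cycloaddition of a nitrone to an alkene.

The drawing tells us what is joined to what; the rest of your question needs the calculation. Two conventions come with its numbers. Unless something else is named, an energy here is an electronic energy at B3LYP-D3(BJ)/def2-SVP in the gas phase and a barrier is counted from the complex of the two partners. Bond orders are Wiberg bond orders in the IAO basis and charges are IAO charges.

The path has a single stage.

Now walk along the path. Watch C9 and C1, and O3 and C8. 2% into the stretch of the path in which the bonds change, the electronic energy at B3LYP-D3(BJ)/def2-SVP in the gas phase stands at 6.9 kcal/mol above the complex of the two partners; C9-C1 is 2.75 Å long (bond order 0.05), O3-C8 is 2.51 Å long (0.06).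

Where does the transition state lie? The transition state is reached at 52% of the stretch of the path in which the bonds change.

How high is the barrier at that point? The climb comes out as a 19.0 kcal/mol barrier above the complex of the two partners, in electronic energy at B3LYP-D3(BJ)/def2-SVP in the gas phase. The same climb comes out as a 21.1 kcal/mol barrier above the complex of the two partners, in electronic energy at ωB97M-V/def2-TZVP//B3LYP-D3(BJ)/def2-SVP in the gas phase.

How far have the two forming bonds come there? The two forming bonds have made 41% of their change in bond order at the transition state, on average: by that measure (under 40% early, over 60% late) it is central; where it lies on the way, in per cent of the stretch, is another measure.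

Look again at C9 and C1, and at O3 and C8. 52% into the stretch of the path in which the bonds change, the electronic energy at B3LYP-D3(BJ)/def2-SVP in the gas phase stands at 19.0 kcal/mol above the complex of the two partners; C9-C1 is 2.16 Å long (bond order 0.42), O3-C8 is 2.07 Å long (0.36).

From the point at 52% of that stretch the energy has 32.2 kcal/mol yet to fall to the minimum at the product end of the path. The whole step comes to a reaction energy of -13.2 kcal/mol between the minima at the two ends of the path, in electronic energy at B3LYP-D3(BJ)/def2-SVP in the gas phase.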